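The reaction `C/[CH:7]=[CH:9]/[CH:3]=[CH:2]\[C:4](C=O)=[C:1]=O>>C[C@@H:7]1[CH:9]=[CH:3][CH:2]=[C:4](C=O)[C:1]1=O` has one bond to make, C1-C7, and none to break. The step drawn here, read from left to right, is a six-electron ring closure of a dienylketene to a cyclohexa-2,4-dienone. The reactant is an open chain in which C1 is the central carbon of the ketene, doubly bonded to C4 and to its oxygen. C4 also carries a formyl group and is joined by a single bond to C2. The C2-C3 double bond is drawn cis, with C4 and C9 on the same side of it. C3 is joined by a single bond to C9, and the C7-C9 double bond is drawn trans, with the methyl group on C7 opposite C3. The chain ends C1 and C7 are the atoms that join. C1-C4, C2-C3 and C7-C9 each drop to a single bond, while C2-C4 and C3-C9 each rise to a double bond. The product is a six-membered ring closed by C1-C7, in which C1 is a ketone carbon and C7 is a stereocentre bearing the methyl group and one hydrogen. Gas phase, electronic energies, barriers from the reactant at its lowest located minimum; the geometries come from B3LYP-D3(BJ)/def2-SVP. Between B3LYP-D3(BJ)/def2-SVP and ωB97M-V/def2-TZVP this step's barrier moves by +2.8 kcal/mol: from 9.6 kcal/mol to 12.4 kcal/mol. Among the 115 steps of its class computed alike the median move is +2.8 kcal/mol; between +2.0 kcal/mol and +3.5 kcal/mol lie eight of ten: this step lies inside that span. What carries over to a next step computed alike is the barrier at B3LYP-D3(BJ)/def2-SVP plus the class's median, with an allowance of 0.8 kcal/mol, as an estimate of the barrier at ωB97M-V/def2-TZVP: it held in eight of ten or more of these steps. Left as it stands, this step's 9.6 kcal/mol at B3LYP-D3(BJ)/def2-SVP lies 2.8 kcal/mol from its barrier at ωB97M-V/def2-TZVP; adding the median gives 12.4 kcal/mol and leaves 0.0 kcal/mol: within the allowance. The 115 steps counted include this step.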